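Exam question: how high is the barrier of the step `COC(=O)[N:3]=[N+:8]=[N-:2].C[C:7](C)=[CH:1]C1CC1>>COC(=O)[N:3]1[N:8]=[N:2][C:7](C)(C)[C@H:1]1C1CC1`, and what does each level of theory applied to its structures give for it?

Two new bonds have to be made: N3-C1 forms, and N2-C7 forms. As drawn, no bond breaks outright; C1-C7 drops to a single bond, and N3-N8 drops to a single bond. In the azide `COC(=O)[N:3]=[N+:8]=[N-:2]`, N3 carries the ester group, N8 is the central nitrogen with the formal positive charge, and N2 is the terminal nitrogen with the formal negative charge. In the alkene `C[C:7](C)=[CH:1]C1CC1`, C7 carries two methyl groups, while C1 carries one hydrogen and a three-membered carbon ring. The product `COC(=O)[N:3]1[N:8]=[N:2][C:7](C)(C)[C@H:1]1C1CC1` contains a five-membered ring running through N3, N8, N2, C7 and C1, and the ester group stays on N3. The step drawn here, read from left to right, is a 1,3-dipolar cycloaddition of an azide to an alkene.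

The saddle point and the minima on both sides were optimised at B3LYP-D3(BJ)/def2-SVP. At the saddle point, the reacting atoms form a ring of five atoms. Every other level in this answer is a single point on those structures. How high is the barrier at the level of the geometry? How far from that value does each single point lie? What reaction energy goes with each level?

Unless something else is named, an energy here is an electronic energy at B3LYP-D3(BJ)/def2-SVP in the gas phase and a barrier is counted from the separated molecules. The climb from the two reactants to the saddle point comes out as a 12.6 kcal/mol barrier in electronic energy above the separated molecules at B3LYP-D3(BJ)/def2-SVP in the gas phase. Across the whole step, the calculation finds a reaction energy that comes to -30.7 kcal/mol in electronic energy between the separate, relaxed molecules of the two sides at B3LYP-D3(BJ)/def2-SVP in the gas phase.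

One single point uses PBE0-D3(BJ)/def2-SVP, which keeps the basis set of the geometry's level. For the climb, this calculation yields a 13.4 kcal/mol barrier in electronic energy above the separated molecules at PBE0-D3(BJ)/def2-SVP//B3LYP-D3(BJ)/def2-SVP in the gas phase. The whole step then comes out with a reaction energy that comes to -37.8 kcal/mol in electronic energy between the separate, relaxed molecules of the two sides at PBE0-D3(BJ)/def2-SVP//B3LYP-D3(BJ)/def2-SVP in the gas phase. How does this barrier stand against the reference? With B3LYP-D3(BJ)/def2-SVP as the reference, PBE0-D3(BJ)/def2-SVP//B3LYP-D3(BJ)/def2-SVP moves the barrier, counted from the separated molecules, by no more than 0.8 kcal/mol, in electronic energy in the gas phase: the two values count as about the same.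

The next single point uses M06-2X/6-31G(d), with another functional and another basis set. Its saddle point lies at a 17.8 kcal/mol barrier in electronic energy above the separated molecules at M06-2X/6-31G(d)//B3LYP-D3(BJ)/def2-SVP in the gas phase. For the step as a whole, it has a reaction energy that comes to -38.1 kcal/mol in electronic energy between the separate, relaxed molecules of the two sides at M06-2X/6-31G(d)//B3LYP-D3(BJ)/def2-SVP in the gas phase. Against the reference, with B3LYP-D3(BJ)/def2-SVP as the reference, M06-2X/6-31G(d)//B3LYP-D3(BJ)/def2-SVP gives a barrier, counted from the separated molecules, that is 5.2 kcal/mol higher, in electronic energy in the gas phase.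

The remaining single point uses M06-2X/def2-TZVP, which pairs the same density functional with another basis set. On the same structures, the saddle point now stands at a 23.4 kcal/mol barrier in electronic energy above the separated molecules at M06-2X/def2-TZVP//B3LYP-D3(BJ)/def2-SVP in the gas phase. The two ends of the step are separated by a reaction energy that comes to -30.1 kcal/mol in electronic energy between the separate, relaxed molecules of the two sides at M06-2X/def2-TZVP//B3LYP-D3(BJ)/def2-SVP in the gas phase. Against the reference once again, with B3LYP-D3(BJ)/def2-SVP as the reference, M06-2X/def2-TZVP//B3LYP-D3(BJ)/def2-SVP gives a barrier, counted from the separated molecules, that is 10.8 kcal/mol higher, in electronic energy in the gas phase.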